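What could the forecaster see, and what stayed hidden from it? It had the structures, the bonds that change, the level and the medium, and it had no number of the calculation. The reaction as drawn is `[CH3:9][OH:1].C/[N:5]=[CH:6]/c1ccncc1>>[CH2:9]=[O:1].C[NH:5][CH2:6]c1ccncc1`. As drawn, from left to right, this step is an uncatalysed transfer of two hydrogens from an alcohol to an imine. Partner A is `[CH3:9][OH:1]`, which bears O1, H1, H9 and C9, and partner B is `C/[N:5]=[CH:6]/c1ccncc1`, which bears N5 and C6.

What does the drawing settle? H9 leaves C9 for C6 and H1 leaves O1 for N5, so H9-C6 and H1-N5 form while H9-C9 and O1-H1 break. C9-O1 rises to a double bond and C6-N5 drops to a single bond. A pyridine ring stands on C6, and N5 bears a methyl group. The drawing leaves open what this costs and what the transition state looks like.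

The forecaster reasoned that a double hydrogen transfer between neutral closed-shell molecules would be costly, because the hydride would have to leave a carbon activated by no metal or base. It guessed a figure for the barrier from that cost. The forecaster judged that the gain from saturating the carbon-nitrogen double bond should about balance the cost of turning partner A into formaldehyde. From that balance it concluded that the transition state would be central. It reasoned that the light proton H1 would move readily toward a nitrogen already engaged with the hydroxyl group. The forecaster inferred a length for O1-H1 and a length for H1-N5 at the transition state from that picture.

What has to be known next is the height of the climb, and one convention comes before any height: barriers are counted from the complex of the two partners; unless something else is named they are given in electronic energy, in the gas phase, at ωB97M-V/def2-TZVP//B3LYP-D3(BJ)/def2-SVP. The calculation gives a barrier of 39.5 kcal/mol in electronic energy above the complex of the two partners at ωB97M-V/def2-TZVP//B3LYP-D3(BJ)/def2-SVP in the gas phase. The blind forecast of 40.0 kcal/mol for the barrier in electronic energy above the complex of the two partners at ωB97M-V/def2-TZVP//B3LYP-D3(BJ)/def2-SVP in the gas phase was 0.5 kcal/mol too high, which counts as a hit.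

What do the frontier orbitals of the two partners offer? The gap from the HOMO of partner B to the LUMO of partner A at B3LYP-D3(BJ)/def2-SVP, 8.4 eV, is larger than the gap from the HOMO of partner A to the LUMO of partner B at B3LYP-D3(BJ)/def2-SVP, 5.5 eV.

Now the geometry, and H1 is the atom to ask about. Where does it stand with respect to O1? The optimised structures have O1-H1 at 0.98 Å at the reactant end of the path and O1-H1 at 1.45 Å at the transition state. The forecast of 1.20 Å for O1-H1 was 0.25 Å too short.

And with respect to N5? The same hydrogen shows H1-N5 at 1.02 Å at the product end of the path and H1-N5 at 1.10 Å at the transition state. The forecast of 1.25 Å for H1-N5 was 0.15 Å too long.

H9 is the other hydrogen in motion, and its two distances still need checking. Seen from C9, it shows H9-C9 at 1.11 Å at the reactant end of the path and H9-C9 at 1.29 Å at the transition state. Seen from C6, it shows H9-C6 at 1.11 Å at the product end of the path and H9-C6 at 1.53 Å at the transition state.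

Four lengths of different kinds are hard to set on one scale. What common measure is there? Here, by bond order is meant the Wiberg bond order in the IAO basis, by charge the IAO charge, at B3LYP-D3(BJ)/def2-SVP. Does charge pass from one partner to the other? The calculation finds a net charge of -0.01 e on partner A at the transition state and a net charge of 0.01 e on partner B at the transition state. What of the two bonds between heavy atoms? The saddle point has C9-O1 with a bond order of 1.35 at the transition state and C6-N5 with a bond order of 1.36.

The last question is where the transition state lies on the path, and that needs each bond's progress. On the bonds to H1, O1-H1 has made 73% of its change in bond order, and H1-N5 has made 72% of its change in bond order. On the bonds to H9, H9-C9 has made 40% of its change in bond order, and H9-C6 has made 36% of its change in bond order. The four forming and breaking bonds have made 55% of their change in bond order on average, and the structure has a synchronicity of 0.79 at the transition state. The blind forecast that the transition state would be central holds: the transition state is central.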